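`[H]/N=C(/C)[C:5]([OH:2])([CH:9]=[O:4])[CH3:7]`

Four groups sit on C5 in the reactant: the hydroxyl group O2-H2, the formyl group of C9 and O4, the methyl group C7 and an imine carbon. That imine carbon bears a further methyl group, and its nitrogen bears one hydrogen. C9 is joined to C5, carries one hydrogen and has a double bond to O4, which bears no hydrogen. The reaction as drawn is `[H]/N=C(/C)[C:5]([OH:2])([CH:9]=[O:4])[CH3:7]>>[H]/N=C(/C)[C:5](=[O:2])[CH:9]([OH:4])[CH3:7]`.

The steps of one class all share one pattern of changing bonds between the same elements; in this step a carbon-carbon bond forms, a hydrogen-oxygen bond forms, a carbon-carbon bond breaks, a hydrogen-oxygen bond breaks, a carbon-oxygen single bond becomes a double bond and a carbon-oxygen double bond becomes a single bond; the members are steps that start from one molecule, taken from two public data sets and computed anew. The sorting looks at the changing bonds and at which of them share an atom, at nothing beyond in the molecule; the members hold up to 10 non-hydrogen atoms.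

Which carbon-carbon bonds are involved? C7-C5 breaks and C9-C7 forms, so the methyl group C7 is bound to C9 in the product and C5 has lost it.

Where does H2 stand at the end of the step? O2-H2 breaks and O4-H2 forms, so the hydrogen of the hydroxyl group on C5 is bound to the former formyl oxygen.

What becomes of the two oxygens' bonds to carbon? C5-O2 rises to a double bond and C9-O4 drops to a single bond.

What is new in the product `[H]/N=C(/C)[C:5](=[O:2])[CH:9]([CH3:7])[OH:4]`? C5 is a ketone carbon between the imine carbon and C9, and C9 is an alcohol carbon that bears C7, O4 and one hydrogen.

How do the reacting atoms connect at the saddle point? C5, O2, H2, O4, C9 and C7 form a ring of six atoms there.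

The two barriers told here count from the minimum at the reactant end of the path; in this class one molecule passes through the saddle point; all at B3LYP-D3(BJ)/def2-SVP, geometries and harmonic frequencies too, as an ideal gas at 298.15 K and 1 atm. To the electronic barrier are added the changes in zero-point energy and thermal enthalpy and the entropy term, which is minus the temperature times the change in entropy. This step's barrier is 45.1 kcal/mol in electronic energy and 42.9 kcal/mol in free energy: a correction of -2.2 kcal/mol. 162 steps of the class are counted: their median correction is -2.6 kcal/mol, and four of five run from -4.0 kcal/mol to -1.5 kcal/mol; this step's correction lies inside that range. A margin of 1.4 kcal/mol around the electronic barrier less 2.6 kcal/mol took in at least four in five of these steps: keep it for a further step. Applied here the rule yields 42.5 kcal/mol, the calculation 42.9 kcal/mol; that leaves 0.4 kcal/mol, which is inside the margin.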